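`CC(=O)[C:11]1=[CH:9][C@H:10]2[CH:2]=[C:8](C)[C@@H:5]1[O:6][C:7]2=O`

C5 carries the ring oxygen O6 and stands between C11, which bears the acetyl group, and C8, which bears the methyl group. C10 carries the carbonyl carbon C7, and O6 closes the bridge from C5 to C7. The bridge spans a six-membered carbon ring. C11 is drawn double to C9 and C8 double to C2, and C10 stands between C9 and C2.

The reaction as drawn is `CC(=O)[C:11]1=[CH:9][C@H:10]2[CH:2]=[C:8](C)[C@@H:5]1[O:6][C:7]2=O>>CC(=O)[c:11]1[cH:5][c:8](C)[cH:2][cH:10][cH:9]1.O=[C:7]=[O:6]`. The step drawn here, read from left to right, is a retro-Diels-Alder loss of carbon dioxide from the bicyclic adduct of a 2-pyrone and an alkyne. Two bonds break, C10-C7 and C5-O6, so C7 leaves with O6 as carbon dioxide. The carbon ring becomes a benzene ring, with the acetyl group still on C11, the methyl group still on C8 and C5 between them.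

What would one expect from these structures alone? The forecaster reasoned that the benzene ring and carbon dioxide would give the step a very large driving force. The transition state should then come early. The forecaster judged C5-O6 to be the weaker and more polar of the two bonds, so it expected that bond to lengthen first and C10-C7 to lag. The forecaster argued that O6 could carry partial negative charge as it departed. Both bonds should still break across a single saddle point, with no intermediate between them. The forecaster thought the gain of the benzene ring would ease the barrier.

What follows is electronic energy at B3LYP-D3(BJ)/def2-SVP in the gas phase wherever nothing else is named, with each barrier counted from the minimum at the reactant end of the path. By bond order is meant the Wiberg bond order in the IAO basis, by charge the IAO charge.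

Where do C10-C7 and C5-O6 stand on the climb? At 27% of the stretch of the path in which the bonds change the electronic energy at B3LYP-D3(BJ)/def2-SVP in the gas phase is 13.5 kcal/mol above the minimum at the reactant end of the path, with C10-C7 at 1.71 Å (bond order 0.71), C5-O6 at 1.83 Å (0.57).

Where does the transition state lie? The transition state lies at 35% of the stretch of the path in which the bonds change. The blind forecast that the transition state would be early holds: judged by how far the bond changes have come at the transition state, 39% on average (under 40% early, over 60% late), the transition state is early; the per cent of the stretch says where it lies on the way, which is another measure.

How high is the barrier? The calculation gives a 19.0 kcal/mol barrier in electronic energy above the minimum at the reactant end of the path at ωB97M-V/def2-TZVP//B3LYP-D3(BJ)/def2-SVP in the gas phase. On the path itself the climb comes to a 14.5 kcal/mol barrier in electronic energy above the minimum at the reactant end of the path at B3LYP-D3(BJ)/def2-SVP in the gas phase. The blind forecast of 25.0 kcal/mol for the barrier in electronic energy above the minimum at the reactant end of the path at B3LYP-D3(BJ)/def2-SVP in the gas phase came out 10.5 kcal/mol too high.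

Do the two bonds change together or one after the other? At the transition state, C5-O6 is further along than C10-C7. C5-O6 is half changed at 36% of the stretch of the path in which the bonds change, and C10-C7 is half changed at 49% of that stretch. On the sequence of the two bonds, the blind forecast that C5-O6 would change before C10-C7 along the path has the numbers leaning in its favour: they put C5-O6 ahead, though not by enough on every measure for a firm call.

How many stages does the path have? The forecast that the path would run in one stage holds: the path has a single stage.

What of C10-C7 and C5-O6 further on? At 96% of the stretch of the path in which the bonds change the electronic energy at B3LYP-D3(BJ)/def2-SVP in the gas phase is 23.8 kcal/mol below the minimum at the reactant end of the path, with C10-C7 at 2.37 Å (bond order 0.08), C5-O6 at 2.35 Å (0.03). At 96% of that stretch the path is not yet at its end: the energy there lies 28.7 kcal/mol above the minimum at the product end of the path. The step shows a -52.5 kcal/mol reaction energy in electronic energy between the minima at the two ends of the path at B3LYP-D3(BJ)/def2-SVP in the gas phase.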